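Start with what sits at the reacting atoms; you can read it all from the drawing: `[CH3:8][OH:4].C1CC([C:6](C2CC2)=[O:3])C1>>[CH2:8]=[O:4].C1CC([C@H:6](C2CC2)[OH:3])C1`. The step drawn here, read from left to right, is an uncatalysed transfer of two hydrogens from an alcohol to a carbonyl group. What sits on C6, the carbonyl carbon of the ketone? You find a cyclobutyl group and a cyclopropyl group, each joined through a ring carbon, and O3 as the double-bonded oxygen. And the other molecule? It is methanol: C8 carries O4 and three hydrogens, one of them named H8, and O4 carries H4. Which bonds change? Two break, H8-C8 and O4-H4, and two form, H8-C6 and H4-O3. H8 passes from C8 to C6, and H4 passes from O4 to O3. C8-O4 rises to a double bond, and formaldehyde stands on the right of the arrow. C6-O3 drops to a single bond. What do you find at C6 in the product alcohol? Four different groups: the cyclobutyl group, the cyclopropyl group, H8 and the hydroxyl oxygen O3. That carbon is a stereocentre, and the drawing gives it one configuration. The zero of every barrier is the separated molecules; every barrier here is an electronic energy at B3LYP-D3(BJ)/def2-SVP; the geometries are those optimised in the gas phase, and a solvent model enters by single-point energies on them. In a conductor-like polarizable continuum model of acetonitrile this step's barrier is 26.5 kcal/mol; in the SMD (solvation model based on density) continuum model of acetonitrile it is 25.7 kcal/mol, and the shift is -0.8 kcal/mol. In the class as counted, 249 steps, the median of the shifts is -0.8 kcal/mol, and -1.0 kcal/mol to -0.5 kcal/mol is the span of eight in ten; this step, itself counted, lies within that span. For a further step that belongs to this class, its barrier in the conductor-like model of acetonitrile less 0.8 kcal/mol stands for the one in the SMD model of acetonitrile; the margin that goes with the estimate is 0.3 kcal/mol, the farthest that the span runs from its median; such a margin leaves each model's own error aside. For the step at hand, 26.5 kcal/mol less 0.8 kcal/mol gives 25.7 kcal/mol, the very value computed in the SMD model of acetonitrile, to the tenth; with nothing taken off the gap would be 0.8 kcal/mol. On the same geometries the more reliable ωB97M-V/def2-TZVP puts this step's gas-phase barrier 8.8 kcal/mol higher than B3LYP-D3(BJ)/def2-SVP does.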